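The forecaster had a drawing and no numbers: no energy, no length and no bond order from the calculation. It was also told which bonds change. The drawing is this step: `C[C@@H:9]1[CH:5]=[C:6](c2ncco2)[CH2:7][N:8]=[N:1]1>>C/[CH:9]=[CH:5]\[C:6](c1ncco1)=[CH2:7].[N:8]#[N:1]`.

Read it as you would read a scheme on the board. The left side is a single six-membered ring of four carbons and two nitrogens. Walk round it from the methyl group: C9 carries that methyl and a hydrogen, and it is bonded to C5 and to N1. C5 is joined by a double bond to C6, and C6 carries the oxazole ring. C7 is a methylene between C6 and N8, N8 is joined by a double bond to N1, and N1 links back to C9. The right side has two molecules, a diene and dinitrogen. To get there, C9-N1 and C7-N8 break. C9-C5 and C6-C7 each rise to a double bond, C5-C6 drops to a single bond, and N8-N1 rises to a triple bond. The oxazole ring and the methyl group come through unchanged. The step drawn here, read from left to right, is a retro-Diels-Alder loss of dinitrogen from a 3,6-dihydropyridazine to a diene.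

The forecaster reasoned that the very strong triple bond of dinitrogen and the new conjugation in the diene would make the step strongly exothermic. The forecaster concluded that the transition state would be early. It pictured both carbon-nitrogen bonds as moderately stretched at that point. The forecaster judged that the methyl group would make C9-N1 the weaker bond. That bond should stretch further. The oxazole ring on C6 was thought to conjugate with the forming C6-C7 double bond. The forecaster inferred that C7-N8 would stay the shorter of the two. It expected this ring to lose dinitrogen easily, and it guessed a barrier in electronic energy to match.

Now the calculation. A chemist looking at this ring wants to know where the two carbon-nitrogen bonds stand at the top of the climb. The methyl side comes up for inspection here. The optimised structures have a C9-N1 distance of 1.51 Å at the reactant end of the path and a C9-N1 distance of 1.92 Å at the transition state. The forecast of 2.18 Å for C9-N1 is 0.26 Å longer than the calculated value. Then comes the bond next to the methylene. On that side the geometry shows a C7-N8 distance of 1.50 Å at the reactant end of the path and a C7-N8 distance of 1.79 Å at the transition state. The forecast of 2.05 Å for C7-N8 is 0.26 Å longer than the calculated value.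

Bond orders give a second handle on the same two bonds, one that a ruler on a model cannot give. By bond order is meant the Wiberg bond order in the IAO basis, by charge the IAO charge, at B3LYP-D3(BJ)/def2-SVP. The two breaking bonds carry a C9-N1 bond order of 0.52 at the transition state and a C7-N8 bond order of 0.61. Four other bonds change in this step, and each has its own figure. Along the carbon chain stand a C9-C5 bond order of 1.30, a C6-C7 bond order of 1.23 and a C5-C6 bond order of 1.48. Between the two nitrogens stands an N8-N1 bond order of 2.37.

Next, a quick look at the two atoms that leave as one molecule. For N8 the calculation has -0.10 e on N8 at the reactant end of the path and -0.05 e on N8 at the transition state. For N1 it has -0.10 e on N1 at the reactant end of the path and -0.07 e on N1 at the transition state.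

The last question on geometry is where this structure stands between the ring and the fragments. C9-N1 has covered 45% of the way to its product bond order, and C7-N8 has covered 37% of the way to its product bond order. On average the two breaking bonds stand at 41% of their change in bond order. Along the path the bonds change in one stage. The blind forecast that the transition state would be early does not hold: the saddle point is central.

With the geometry done, the energies can come in. What follows is electronic energy at ωB97M-V/def2-TZVP on geometries from B3LYP-D3(BJ)/def2-SVP in the gas phase wherever nothing else is named, with each barrier counted from the reactant at its lowest located minimum. For the whole step the calculation gives a -31.9 kcal/mol reaction energy in electronic energy between the separate, relaxed molecules of the two sides at ωB97M-V/def2-TZVP//B3LYP-D3(BJ)/def2-SVP in the gas phase.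

Then the surrounding medium. Going from the gas phase to the SMD (solvation model based on density) continuum model of toluene at B3LYP-D3(BJ)/def2-SVP, in electronic energy, raises the barrier, counted from the reactant at its lowest located minimum, by 1.4 kcal/mol. Going from the gas phase to a conductor-like polarizable continuum model of acetonitrile at B3LYP-D3(BJ)/def2-SVP, in electronic energy, raises the barrier, counted from the reactant at its lowest located minimum, by 1.8 kcal/mol. Going from the gas phase to the SMD (solvation model based on density) continuum model of acetonitrile at B3LYP-D3(BJ)/def2-SVP, in electronic energy, raises the barrier, counted from the reactant at its lowest located minimum, by 2.5 kcal/mol.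

Last comes the height of the climb, read with five methods. With the saddle point and the minima on both sides kept as optimised at B3LYP-D3(BJ)/def2-SVP, the barrier in electronic energy above the reactant at its lowest located minimum in the gas phase comes to 14.3 kcal/mol at B3LYP-D3(BJ)/def2-SVP, 12.9 kcal/mol at B3LYP-D3(BJ)/def2-TZVP, 17.1 kcal/mol at M06-2X/def2-TZVP, 18.9 kcal/mol at ωB97X-D/def2-TZVP and 18.4 kcal/mol at ωB97M-V/def2-TZVP. The blind forecast of 27.0 kcal/mol for the barrier in electronic energy above the reactant at its lowest located minimum at ωB97M-V/def2-TZVP//B3LYP-D3(BJ)/def2-SVP in the gas phase lies 8.6 kcal/mol over the calculated value.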